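Start with the groups on the reacting atoms, as you can read them off this drawing: `C1CC1C[C:6]1(CC2CC2)[N:9]=[N:2][CH2:1][S:5]1>>C1CC1C[C-:6](CC1CC1)[S+:5]=[CH2:1].[N:2]#[N:9]`.

The step drawn here, read from left to right, is a loss of dinitrogen from a 2,5-dihydro-1,3,4-thiadiazole to a reactive thiocarbonyl ylide, which goes on to a thiirane in the Barton-Kellogg olefination.

What do you see in the reactant? You have a five-membered ring made of C6, N9, N2, C1 and S5. Which groups sit on those atoms? C6 carries two cyclopropylmethyl groups and no hydrogen. C1 is a methylene carbon with two hydrogens, set between N2 and S5. N2 and N9 are joined by a double bond and carry no substituent. S5 has only its two ring neighbours.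

Which bonds must break? There are two, C1-N2 and N9-C6, and both nitrogens leave as dinitrogen, `[N:2]#[N:9]`. N2-N9 rises to a triple bond. What does the other fragment look like? C1-S5 rises to a double bond, which makes C1 a methylene end on sulfur. In the ylide, `[CH2:1]=[S+:5][C-:6](CC1CC1)CC1CC1`, S5 bears a formal positive charge and C6 a formal negative charge.

No structure was relaxed in a solvent model: each such model acts on the gas-phase geometries as they are; the zero of every barrier is the reactant at its lowest located minimum; all barriers rest on electronic energies from B3LYP-D3(BJ)/def2-SVP. This step's barrier is 30.8 kcal/mol in a conductor-like polarizable continuum model of acetonitrile and 32.3 kcal/mol in the SMD (solvation model based on density) continuum model of acetonitrile: the change of model shifts the barrier by +1.5 kcal/mol. Among the steps counted for the class, 36 in all, the shifts centre on a median of +0.9 kcal/mol, with eight of ten inside +0.4 kcal/mol to +1.3 kcal/mol; this step belongs to those counted and lies above that span. Turning to a further step of this class, the estimate of the barrier in the SMD model of acetonitrile is the value in the conductor-like model of acetonitrile plus 0.9 kcal/mol, the margin being 0.5 kcal/mol (so far does the span reach from its median); the margin speaks of the shift alone and leaves open whether either model is right; with 0.5 kcal/mol of margin on 0.9 kcal/mol, eight cases of ten share the sign of the shift, while its size runs from +0.4 kcal/mol to +1.3 kcal/mol: which way is settled, how far is not. Carried out on this step, the rule gives 30.8 kcal/mol plus 0.9 kcal/mol, that is 31.7 kcal/mol; the barrier computed in the SMD model of acetonitrile is 32.3 kcal/mol, so that 0.6 kcal/mol lies between the two, outside the margin; with nothing added the gap would be 1.5 kcal/mol.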